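Start with the groups on the reacting atoms of the reactant, `C[C:7](=O)[O:1]/[C:3](C)=[N:2]/c1ccoc1`. C7 carries a methyl group and a doubly bonded oxygen: it is the carbon of an acetyl group, and its third partner is O1. O1 links C7 to C3. C3 bears a second methyl group and is doubly bonded to N2, and N2 bears a furan ring through one of the ring carbons. That ring carbon has no direct bond to the ring oxygen. What do you find on the other side? The product is `C[C:7](=O)[N:2](c1ccoc1)[C:3](C)=[O:1]`, where N2 is a neutral nitrogen with three single bonds: one to the furan ring, one to C3 and one to C7. C3 and C7 each stand there as the carbon of an acetyl group, and the product is an imide. As drawn, from left to right, this step is a Mumm rearrangement. Which bond is new? N2-C7 forms. Which bond is gone? O1-C7 breaks. And what happens at C3? C3-O1 rises to a double bond, and C3-N2 drops to a single bond. O1 has two carbon partners in the reactant, and in the product C3 is its one partner. By reaction energy is meant the difference between the reactant and the product, each at its lowest located minimum; only the level of the energy changes: the geometries are those of B3LYP-D3(BJ)/def2-SVP; the comparison is of electronic energies in the gas phase. This step's reaction energy reads -14.9 kcal/mol at B3LYP-D3(BJ)/def2-SVP and -13.3 kcal/mol at ωB97M-V/def2-TZVP: a shift of +1.6 kcal/mol. Among the 147 steps counted for this class, the median shift is +2.3 kcal/mol and eight of ten fall between +1.5 kcal/mol and +3.1 kcal/mol; this step, one of those counted, lies inside that span. On a further step of the class, add 2.3 kcal/mol to its reaction energy at B3LYP-D3(BJ)/def2-SVP to estimate the one at ωB97M-V/def2-TZVP, usually to within 0.8 kcal/mol, as far as that span reaches from the median; such a margin covers the move from one level to the other and says nothing of the error left at the second. For this step the rule yields -14.9 kcal/mol plus 2.3 kcal/mol, that is -12.6 kcal/mol; the calculation at ωB97M-V/def2-TZVP has -13.3 kcal/mol, a gap of 0.7 kcal/mol, inside the margin.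

How often such an estimate holds was counted on some computed cases of the class; for further cases it may hold less often.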